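Notes to self, furan pair. Start with the drawing: `CC[c:9]1[cH:7][cH:8][cH:4]o1` has an ethyl group on C9, the ring carbon next to the ring oxygen, and `Br[c:9]1[cH:7][cH:8][cH:4]o1` has a bromine on that same carbon. C4, on the other side of the ring oxygen, bears only hydrogen. The partner in both members is `[O:3]=[CH:5]Cc1ccoc1`, with aldehyde carbon C5 and aldehyde oxygen O3. The ethyl reaction as drawn is `CC[c:9]1o[cH:4][cH:8][cH:7]1.c1cc(C[CH:5]=[O:3])co1>>CC[C@:9]12O[C@H:4]([CH:8]=[CH:7]1)[C@H:5](Cc1ccoc1)[O:3]2`, and the bromo one is `Br[c:9]1o[cH:4][cH:8][cH:7]1.c1cc(C[CH:5]=[O:3])co1>>Br[C@:9]12O[C@H:4]([CH:8]=[CH:7]1)[C@H:5](Cc1ccoc1)[O:3]2`. Two bonds form, C4-C5 and C9-O3. C5-O3 drops to a single bond and C8-C7 rises to a double bond. The varied group therefore sits directly on C9, one end of a new bond. The reacting atoms make a ring of six atoms at the endo transition state.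

The forecaster reasoned that the furan would supply electrons to the carbonyl. It expected positive character to develop on C9. The forecaster thought a weakly donating ethyl group would stabilise that character and raise the furan pi energy. Bromine should pull electron density from C9 and destabilise the same character. The forecaster concluded that the ethyl member would have the lower barrier. The forecaster guessed a size for the gap as well.

The level is ωB97M-V/def2-TZVP//B3LYP-D3(BJ)/def2-SVP in the gas phase, the energies are given in electronic energy and a barrier is counted from the separated molecules, unless something else is named. On the direction, the blind forecast that the ethyl member would have the lower barrier holds: the barrier in electronic energy above the separated molecules at ωB97M-V/def2-TZVP//B3LYP-D3(BJ)/def2-SVP in the gas phase for the ethyl member, 20.5 kcal/mol, is lower than that for the bromo member, 23.3 kcal/mol. As for the size, the blind forecast of 2.0 kcal/mol for the gap by which the ethyl member would lie below the other, both barriers taken in electronic energy above the separated molecules at ωB97M-V/def2-TZVP//B3LYP-D3(BJ)/def2-SVP in the gas phase, came out 0.8 kcal/mol too small, which counts as a hit. In the calculation, the barrier in electronic energy above the separated molecules at ωB97M-V/def2-TZVP//B3LYP-D3(BJ)/def2-SVP in the gas phase of the bromo member lies 2.8 kcal/mol above that of the ethyl member.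

Now the transition states. By bond order is meant the Wiberg bond order in the IAO basis, by charge the IAO charge, at B3LYP-D3(BJ)/def2-SVP. The bond at the changed carbon is C9-O3, and C4-C5 is the other new bond. The two members are about the same in the C4-C5 distance, the C9-O3 distance, the charge on C4, the charge on C5 and the charge on O3, all at the transition state. Inside each member, at the transition state of the ethyl member, C4-C5 is further along than C9-O3, and C4-C5 is further along than C9-O3 at the transition state of the bromo member. C9 carries the varied group, and its charge comes next: the charge on C9 at the transition state of the bromo member, 0.22 e, is more negative than that at the transition state of the ethyl member, 0.33 e. On position along the path, the transition state is central in both members.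

The step ends at the bicyclic products `CC[C@@]12C=C[C@@H](O1)[C@H](Cc1ccoc1)O2` and `Br[C@@]12C=C[C@@H](O1)[C@H](Cc1ccoc1)O2`, and the reaction energy in electronic energy between the separate, relaxed molecules of the two sides at ωB97M-V/def2-TZVP//B3LYP-D3(BJ)/def2-SVP in the gas phase for the ethyl member, -1.6 kcal/mol, and that for the bromo member, -1.2 kcal/mol, are about the same. Last, the barriers once more: the barrier in electronic energy above the separated molecules at B3LYP-D3(BJ)/def2-SVP in the gas phase for the ethyl member, 19.0 kcal/mol, is lower than that for the bromo member, 21.7 kcal/mol.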